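`FC(F)(F)O/[CH:9]=[CH:7]/[CH2:2][B:3](Cl)Cl>>FC(F)(F)O[C@@H:9]([CH:7]=[CH2:2])[B:3](Cl)Cl`

`N#CC/[CH:9]=[CH:7]/[CH2:2][B:3](Cl)Cl>>N#CC[C@H:9]([CH:7]=[CH2:2])[B:3](Cl)Cl`

The pair shown is made of two reactions of a single class: each time, from left to right as drawn, a 1,3-borotropic shift of an allylboron compound.

Same in both: boron B3 with its two chlorines, and the carbon chain C2, C7, C9. Left-hand side: B3 sits on the methylene carbon C2, and the double bond lies between C7 and C9, at the other end of the chain. Right-hand side: an isomer with B3 on C9 and a terminal vinyl unit made of C7 and C2. Reading across, B3-C9 forms and B3-C2 breaks; C7-C9 drops to a single bond, and C2-C7 rises to a double bond.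

The one group that differs is the substituent on C9. The trifluoromethoxy member has a trifluoromethoxy group there, bound through its oxygen, which stands between C9 and the carbon with three fluorines. The cyanomethyl member has a cyanomethyl group there, bound through its methylene carbon, which stands between C9 and the cyano group. On the left-hand side this group is on C9, an end of the double bond, next to C7 and two carbons along from C2. On the right-hand side it is on C9 again, now sharing that carbon with B3 and standing next to the vinyl carbon C7. C9 is itself an atom whose bonds change.

Either member's reaction energy is a difference between the reactant and the product, each at its lowest located minimum: right-hand side less left-hand side; what is compared throughout is the electronic reaction energy in the gas phase; at neither level is a structure relaxed again: reactants and products stand as optimised at B3LYP-D3(BJ)/def2-SVP; reaction energies are ranked with their signs, the more negative being the lower, and not ranked at 1.0 kcal/mol or less apart.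

At B3LYP-D3(BJ)/def2-SVP the reaction energy of the trifluoromethoxy member is 3.8 kcal/mol and that of the cyanomethyl member 1.7 kcal/mol; the two differ by 2.1 kcal/mol, with the cyanomethyl member the lower.

The reaction energies at ωB97M-V/def2-TZVP are 3.8 kcal/mol (the trifluoromethoxy member) and 2.2 kcal/mol (the cyanomethyl member); the difference comes to 1.6 kcal/mol, and the lower value belongs to the cyanomethyl member.

The difference, the cyanomethyl member's reaction energy less the trifluoromethoxy member's, is what a formal exchange would cost or give: the cyanomethyl member's reaction forwards together with the trifluoromethoxy member's backwards.

On going from B3LYP-D3(BJ)/def2-SVP to ωB97M-V/def2-TZVP the reaction energy of the trifluoromethoxy member shifts by 0.0 kcal/mol, the one of the cyanomethyl member by +0.5 kcal/mol; the difference between the two changes by 0.5 kcal/mol, from -2.1 kcal/mol to -1.6 kcal/mol.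

The count for this class covers 130 pairs built from 95 reactions: by size, reaction energies shift by 0.8 kcal/mol in the median and differences change by 1.4 kcal/mol; eight in ten differences change by no more than 2.2 kcal/mol; 105 pairs can be ranked at B3LYP-D3(BJ)/def2-SVP, and at ωB97M-V/def2-TZVP the ranking is unchanged in 97, reversed in none and lost, as too close, in 8; the pairs counted for the class include this pair.

For a pair of the class that was not counted, the difference at B3LYP-D3(BJ)/def2-SVP serves as the estimate at ωB97M-V/def2-TZVP, to within 2.2 kcal/mol eight times out of ten; in 97 of the 105 ranked pairs the lower member stays the same; for a single reaction energy the median shift, 0.8 kcal/mol, is not above the 1.4 kcal/mol by which a difference changes; agreement between the two settings is counted; the accuracy of either level is a separate matter.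

This pair: a change of 0.5 kcal/mol in the difference, within the 2.2 kcal/mol that covers eight pairs in ten; and the cyanomethyl member keeps the lower reaction energy from B3LYP-D3(BJ)/def2-SVP to ωB97M-V/def2-TZVP.

How often such an estimate holds was counted on some computed cases of the class; for further cases it may hold less often.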